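At the reactant end of the path, before any bond has started to change, one neutral molecule is present. It is `COCc1cc[c:2](-[c:6]2[n:9][o:4][c:8](=O)[o:5]2)cn1`. Drawn from end to end, the step is `COCc1cc[c:2](-[c:6]2[n:9][o:4][c:8](=O)[o:5]2)cn1>>COCc1cc[c:2]([N:9]=[C:6]=[O:5])cn1.O=[C:8]=[O:4]`. The step drawn here, read from left to right, is a loss of carbon dioxide from a dioxazolone to an isocyanate (the Lossen type).

I read the starting molecule the way I read any substrate, one ring at a time. It has two rings, joined by one single bond. One ring is a pyridine, with six ring atoms, one of them nitrogen. The other is the dioxazolone, a five-membered ring of two carbons, two oxygens and one nitrogen.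

The link between the rings is C2-C6. C2 is the pyridine carbon that carries the dioxazolone, and it has a ring carbon bearing hydrogen on each side. One of those two carbons is bonded to the pyridine nitrogen, which places that nitrogen meta to C2. Para to C2 stands the ring carbon bearing the methoxymethyl group, so that group is attached to the pyridine ring but sits on neither reacting atom nor on a neighbour of one.

Now the dioxazolone, walking round from C6. C6 is joined to N9, N9 to O4, O4 to C8, C8 to O5, and O5 back to C6. C6 bears the pyridine ring and no hydrogen. N9 bears nothing outside the ring. C8 bears a carbonyl oxygen, which has no label and stays on C8 through the step.

One new bond forms and three bonds break. C2-N9 forms. C2-C6 breaks, N9-O4 breaks, and C8-O5 breaks. C6-O5 rises to a double bond, and O4-C8 rises to a double bond.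

The pyridine carbon C2 is therefore bonded to N9 at the product end, where it was bonded to C6 at the reactant end. N9, C6 and O5 stay in one chain, and that chain is the isocyanate `COCc1ccc(N=C=O)cn1`. C8 leaves with O4 and its carbonyl oxygen as carbon dioxide, `O=C=O`. The methoxymethyl group and the pyridine nitrogen stand in the product just as they stood in the reactant.

Energies are electronic, at B3LYP-D3(BJ)/def2-SVP in the gas phase, counted from the minimum at the reactant end of the path; how far a bond has come means the share made of its change in Wiberg bond order between the path's two ends. The barrier comes to 41.8 kcal/mol, the reaction energy to -46.3 kcal/mol. The saddle point in numbers: C2-N9 2.15 Å (bond order 0.17), C2-C6 1.52 Å (bond order 0.85), N9-O4 1.93 Å (bond order 0.35) and C8-O5 2.13 Å (bond order 0.20). On the mean the four forming and breaking bonds have come 45% of their way at the saddle point; the 255 steps of its class computed alike show a median of 45%, eight of ten between 44% and 46%: this step lies at that median. Cut in two at their median reaction energy, -46.1 kcal/mol, these steps stand so: the more downhill half has its saddle points at a median of 45%, the other half at 45%: within a point of each other: in this class the two halves do not part; this step is of the more downhill half. Its class beside two others computed alike, in the order of their median reaction energies; each gives that median and the median of how far the bonds have come at the saddle points: this step's class, 255 steps: -46.1 kcal/mol, 45%; a retro-Diels-Alder loss of dinitrogen from a 3,6-dihydropyridazine to a diene, 337 steps: -31.5 kcal/mol, 39%; a loss of carbon dioxide from a 1,3,4-oxadiazol-2(3H)-one to a nitrile imine, 88 steps: +38.3 kcal/mol, 70%. In this step's class the bonds have come within one point of the class's median in eight of ten or more of the steps: so much to allow for on a next step of the class.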